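`C[C:8](C)=[O+:9][O-:2].COCC[OH:7]`

Two methyl groups sit on C8 of the carbonyl oxide `C[C:8](C)=[O+:9][O-:2]`, and a two-carbon chain ending in a methoxy group sits on O7 of the alcohol `COCC[OH:7]`. The product side is the single molecule `COCC[O:7][C:8](C)(C)[O:9][OH:2]`. The step drawn here, read from left to right, is an addition of the O-H bond of a single water or alcohol molecule across a carbonyl oxide, computed in the gas phase. In the carbonyl oxide, the atoms C8, O9 and O2 form an open chain: C8 is double-bonded to O9, O9 carries a formal positive charge, and the terminal atom O2 carries a formal negative charge. The alcohol is a neutral molecule with two oxygens, and its hydroxyl group consists of O7 and H7. The product carries no formal charge on any atom. It is a hydroperoxide in which the terminal oxygen O2 bears the former H7. Two bonds are new on the product side: C8-O7 joins the alcohol oxygen to the carbon of the carbonyl oxide, and O2-H7 completes the hydroperoxide group. One bond is gone: O7-H7 breaks. C8-O9 drops to a single bond. With the new bond in place, C8 bears two oxygens, O7 and O9, and O7 is an ether oxygen of the product. Throughout this class two molecules become one; the two reaction energies told here are taken between the separate, relaxed molecules of the two sides, as the product side's energy less the reactant side's; the level is B3LYP-D3(BJ)/def2-SVP in the gas phase, for geometries and harmonic frequencies too; 298.15 K, every species an ideal gas at 1 atm. A correction of +16.7 kcal/mol leads from this step's reaction energy of -47.5 kcal/mol in electronic energy to -30.8 kcal/mol in free energy. +13.9 kcal/mol is the entropy term by itself: two freely moving molecules have become one, which trades translation and rotation for vibration; the rest of the correction, +2.8 kcal/mol, is zero-point energy and thermal enthalpy. Taking every class together, over 22,021 computed steps in which two molecules become one, none larger than 28 non-hydrogen atoms, +18.1 kcal/mol is the median correction, and from +16.1 kcal/mol to +19.7 kcal/mol lie four in five; where no class is known, add 18.1 kcal/mol to the electronic reaction energy and keep a margin of 2.0 kcal/mol. The margin is too narrow for some kinds of joining, though, whose correction is only about 15 kcal/mol. The 95 steps counted for this class have their median correction at +15.4 kcal/mol, and four in five of the corrections lie between +13.6 kcal/mol and +16.6 kcal/mol; the step told here stands over that range. The class's rule gives a further step's reaction energy in free energy as its electronic reaction energy plus 15.4 kcal/mol, give or take 1.8 kcal/mol (how far that range reaches from its median); both margins are on the correction between the two kinds of energy, neither on the level's own error. On this step the coarser rule gives -29.4 kcal/mol against -30.8 kcal/mol computed: 1.4 kcal/mol apart, inside the coarser rule's margin of 2.0 kcal/mol. With the class known, -47.5 kcal/mol plus 15.4 kcal/mol comes to -32.1 kcal/mol, which leaves 1.3 kcal/mol to the computed -30.8 kcal/mol, inside the class's margin of 1.8 kcal/mol; the nearer estimate is the class's; a step beyond the end of the class's range that lies nearer the median can still lie inside the class's margin, which is that range's longer side.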